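`O=[N+]([O-])c1cccc([C@:7]2(C(F)(F)F)[CH2:1][C:5](=O)[O:3]2)c1`

Notes to self: read the drawing before anything else. C7 carries a trifluoromethyl group and a phenyl ring with a nitro group meta to C7, and its other two bonds go to O3 and C1. It bears no hydrogen. C1 is a methylene carbon sitting between C7 and C5. C5 is the carbonyl carbon, with its double bond to the oxygen outside the ring and single bonds to C1 and O3. O3 is the ring oxygen, linking C5 to C7. The ring of the lactone has four members. The trifluoromethyl group and the nitrophenyl ring both stand outside that ring.

Drawn out, the step is `O=[N+]([O-])c1cccc([C@:7]2(C(F)(F)F)[CH2:1][C:5](=O)[O:3]2)c1>>O=[C:5]=[O:3].O=[N+]([O-])c1cccc([C:7](C(F)(F)F)=[CH2:1])c1`. The step drawn here, read from left to right, is a loss of carbon dioxide from a beta-lactone ([2+2] cycloreversion to an alkene).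

Two bonds break: C1-C5 and C7-O3. These two share no atom, and losing them leaves C1 and C7 in one fragment and C5 and O3 in the other. C1-C7 rises to a double bond in the alkene, with the nitrophenyl ring and the trifluoromethyl group on C7 and a methylene end at C1. O3-C5 rises to a double bond in carbon dioxide, next to the carbonyl oxygen that C5 already has.

Conventions for these notes: energies are given in electronic energy at B3LYP-D3(BJ)/def2-SVP in the gas phase, unless something else is named, and a barrier is counted from the minimum at the reactant end of the path. Also, by bond order is meant the Wiberg bond order in the IAO basis.

Now the path, from the lactone onward. Where does the transition state lie? The transition state comes at 59% of the stretch of the path in which the bonds change, and judged by how far the bond changes have come, the transition state is central. At that point the bonds to look at are C1-C5 and C7-O3: 59% into the stretch of the path in which the bonds change, the electronic energy at B3LYP-D3(BJ)/def2-SVP in the gas phase stands at 39.3 kcal/mol above the minimum at the reactant end of the path; C1-C5 is 1.75 Å long (bond order 0.59), C7-O3 is 2.20 Å long (0.17).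

How high is the climb to that saddle point? The calculation gives a 39.3 kcal/mol barrier in electronic energy above the minimum at the reactant end of the path at B3LYP-D3(BJ)/def2-SVP in the gas phase. Beside it stands a 47.0 kcal/mol barrier in electronic energy above the minimum at the reactant end of the path at ωB97M-V/def2-TZVP//B3LYP-D3(BJ)/def2-SVP in the gas phase.

Do C1-C5 and C7-O3 change together or one after the other? Along the path C1-C5 lags behind C7-O3. C7-O3 is further along than C1-C5 at the transition state. In the calculation, C7-O3 reaches half of its change at 41% of the stretch of the path in which the bonds change, and C1-C5 reaches half of its change at 65% of that stretch. Along the path the bonds change in one stage.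

Now C1-C5 and C7-O3 once more, on the product side of the transition state: 95% into the stretch of the path in which the bonds change, the electronic energy at B3LYP-D3(BJ)/def2-SVP in the gas phase stands at 14.3 kcal/mol above the minimum at the reactant end of the path; C1-C5 is 2.16 Å long (bond order 0.11), C7-O3 is 2.37 Å long (0.02).

At 95% of that stretch the path is not yet at its end: the energy there lies 29.7 kcal/mol above the minimum at the product end of the path. The step comes with a reaction energy of -15.4 kcal/mol in electronic energy between the minima at the two ends of the path at B3LYP-D3(BJ)/def2-SVP in the gas phase.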